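`c1ccc(O[C@@H:2]2[CH2:6][C:5](c3ccccc3)=[N:1]2)cc1`

This case rests on a small ring with two different substituents. C2 carries a phenoxy group through its oxygen and keeps one hydrogen; as drawn, it is a stereocentre. C5 carries a phenyl group. C6, a methylene carbon, stands between C2 and C5, and N1 closes the other side, joined to C2 by a single bond and to C5 by a double bond. The drawn ring has four members, and both aromatic groups lie outside it. The two ring neighbours of C2 therefore differ: N1 on one side, C6 on the other.

The reaction as drawn is `c1ccc(O[C@@H:2]2[CH2:6][C:5](c3ccccc3)=[N:1]2)cc1>>c1ccc(O/[CH:2]=[N:1]\[C:5](c2ccccc2)=[CH2:6])cc1`.

As drawn, from left to right, this step is a four-electron ring opening of a 1-azetine.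

Reading the two sides against each other, C6-C2 breaks. N1-C2 rises to a double bond, C5-N1 drops to a single bond, and C6-C5 rises to a double bond. The phenoxy group stays on C2 and the phenyl group stays on C5. The open chain on the right runs from C2 through N1 and C5 to C6, which ends as a terminal methylene group. The stereocentre at C2 is gone on that side.

For the path itself, the discussion turns to the calculation. What follows is electronic energy at B3LYP-D3(BJ)/def2-SVP in the gas phase wherever nothing else is named, with each barrier counted from the minimum at the reactant end of the path. Charges are IAO charges and bond orders are Wiberg bond orders in the IAO basis.

The atoms to look at along the path are C6 and C2, joined by the bond that the drawing breaks. At 5% of the stretch of the path in which the bonds change the electronic energy at B3LYP-D3(BJ)/def2-SVP in the gas phase is 16.5 kcal/mol above the minimum at the reactant end of the path, with C6-C2 at 1.76 Å (bond order 0.90).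

Where does the transition state lie? The transition state comes at 49% of the stretch of the path in which the bonds change, and judged by how far the bond changes have come, the transition state is central.

How high is the barrier? The calculation gives a 36.7 kcal/mol barrier in electronic energy above the minimum at the reactant end of the path at B3LYP-D3(BJ)/def2-SVP in the gas phase, and beside it stands a 40.1 kcal/mol barrier in electronic energy above the minimum at the reactant end of the path at ωB97M-V/def2-TZVP//B3LYP-D3(BJ)/def2-SVP in the gas phase. The path runs in one stage.

At the transition state, the bond to look at is again C6-C2. At 49% of the stretch of the path in which the bonds change the electronic energy at B3LYP-D3(BJ)/def2-SVP in the gas phase is 36.7 kcal/mol above the minimum at the reactant end of the path, with C6-C2 at 2.15 Å (bond order 0.50).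

The point at 49% of that stretch is not the path's end: its energy stands 44.8 kcal/mol above the minimum at the product end of the path. The step comes out with a -8.1 kcal/mol reaction energy in electronic energy between the minima at the two ends of the path at B3LYP-D3(BJ)/def2-SVP in the gas phase.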